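`N#Cc1ccc([C@@H:1]2[CH:6]=[CH:5][CH2:7][O:3][S@:2]2=O)cc1`

C1-S2 and C7-O3: these are the two bonds you have to break in `N#Cc1ccc([C@@H:1]2[CH:6]=[CH:5][CH2:7][O:3][S@:2]2=O)cc1>>N#Cc1ccc(/[CH:1]=[CH:6]/[CH:5]=[CH2:7])cc1.O=[S:2]=[O:3]`.

The step drawn here, read from left to right, is a retro-hetero-Diels-Alder loss of sulfur dioxide from a sultine to a diene.

What do you have on the left? A ring of six atoms, running C1, S2, O3, C7, C5, C6 and back to C1. S2 is bonded to C1 and O3 and carries one further oxygen, drawn doubly bonded and outside the ring. O3 is the ring oxygen, singly bonded to S2 and C7. C7 is a methylene carbon, joined to O3 and C5. C5 and C6 share the ring's one carbon-carbon double bond. C1 holds one hydrogen and a benzene ring whose cyano group stands para to C1. C1 and S2 are both drawn as stereocentres, each with a defined configuration.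

What do you have on the right? Two separate molecules. One is the diene, the chain C1, C6, C5, C7, with the cyanophenyl group on C1 and a methylene end at C7. The other is sulfur dioxide, with S2 between O3 and the oxygen that was doubly bonded to it on the left.

Which new links between atoms appear? None: every pair of atoms joined on the right is joined on the left too. What happens to the bonds between those pairs? C1-C6 rises to a double bond. C5-C7 rises to a double bond. C6-C5 drops to a single bond. O3-S2 rises to a double bond. The C1-C6 double bond is drawn E, with the benzene ring and C5 on opposite sides.

Each reaction energy is taken between the separate, relaxed molecules of the two sides; the comparison is of electronic energies in the gas phase; only the level of the energy changes: the geometries are those of B3LYP-D3(BJ)/def2-SVP.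

This step's reaction energy reads 10.8 kcal/mol at B3LYP-D3(BJ)/def2-SVP and 5.7 kcal/mol at ωB97M-V/def2-TZVP, a shift of -5.1 kcal/mol.

Among the 326 steps counted for this class, shifts run from -6.9 kcal/mol to -4.1 kcal/mol in eight cases of ten, with a median of -5.8 kcal/mol; this step, one of those counted, lies inside that span.

For a further step in this class, its reaction energy at B3LYP-D3(BJ)/def2-SVP less 5.8 kcal/mol stands for the one at ωB97M-V/def2-TZVP; the margin is 1.7 kcal/mol, that span's farthest reach from its median; that margin is on the change of level alone.

Applied to this step, the rule turns 10.8 kcal/mol into 5.0 kcal/mol (less 5.8 kcal/mol), where ωB97M-V/def2-TZVP gives 5.7 kcal/mol; the difference, 0.7 kcal/mol, is inside the margin.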